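`C=[C:3]1[C:6](=O)[O:9][C:7]1=O`

Which bonds have to be made and broken among C3, C6, C7 and O9 can be read from the drawing: `C=[C:3]1[C:6](=O)[O:9][C:7]1=O>>C=[C:3]=[C:6]=O.O=[C:7]=[O:9]`. The steps classed with this one are steps that start from one molecule, taken from two public data sets and computed anew; they share one pattern of bonds with it: a carbon-carbon bond breaks, a carbon-oxygen bond breaks, a carbon-carbon single bond becomes a double bond and a carbon-oxygen single bond becomes a double bond. For the class it counts which bonds change and which of them share an atom, nothing else in the molecule; no member has more than 9 non-hydrogen atoms.

The starting molecule is a four-membered ring, running C3, C6, O9, C7 and back to C3. C3 carries no hydrogen and bears a methylene group outside the ring through a double bond. C6 and C7 are both carbonyl carbons, each with its own doubly bonded oxygen, and O9 is the ring oxygen that joins them, an anhydride link held in the ring. C7-C3 breaks, and C6-O9 breaks. These two bonds share no atom and lie opposite each other in the ring. C6-C3 rises to a double bond, and C7-O9 rises to a double bond. The ring opens into two separate molecules. C3 now has double bonds to its methylene carbon and to C6, and C6 has double bonds to C3 and to its oxygen, a chain of cumulated double bonds ending in a ketene. C7 now has double bonds to O9 and to its other oxygen, which makes carbon dioxide.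

Both barriers are electronic energies in the gas phase, counted from the minimum at the reactant end of the path, on geometries from B3LYP-D3(BJ)/def2-SVP. From M06-2X/def2-TZVP to ωB97M-V/def2-TZVP this step's barrier goes from 34.1 kcal/mol to 34.6 kcal/mol: by +0.5 kcal/mol. Of its class 99 steps are computed alike: for them that move has a median of -0.9 kcal/mol, and eight of ten lie between -1.5 kcal/mol and +0.7 kcal/mol: this step lies inside that span. The class's median move, -0.9 kcal/mol, is smaller than the allowance, so it is the allowance that counts; for a next step of this class computed alike, add the class's median to its barrier at M06-2X/def2-TZVP and allow 1.6 kcal/mol either way for the barrier at ωB97M-V/def2-TZVP: it held in eight of ten or more of these steps. With nothing added this step's barriers at M06-2X/def2-TZVP and at ωB97M-V/def2-TZVP lie 0.5 kcal/mol apart; the class's median added gives a sum of 33.2 kcal/mol, 1.4 kcal/mol away: within the allowance; for this one step adding the median widens the miss. This step is one of the 99 steps counted.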